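What happens in this step, `CC(=O)[N-:6]/[N+:4](C)=[N:7]/C.C[C:9](CC#N)=[CH2:8]>>CC(=O)[N:6]1[N:4](C)[N:7](C)[CH2:8][C@:9]1(C)CC#N`: how long are the two new bonds at the transition state, how far along is that transition state, and how high is the barrier?

At the first look at the two structures, the forecaster judged that the two nitrogen ends of the chain should behave unequally. N7 was thought to be a neutral, nucleophilic end that should bond to the bare methylene C8. The forecaster reasoned that N6 would be less nucleophilic because its lone pair would be shared with the carbonyl. C9 should also carry two substituents and become quaternary, and N6 would have to reach it there. From this the forecaster expected N7-C8 to be the shorter of the two at the saddle point and N6-C9 to be appreciably longer. For the barrier, the forecaster reasoned that acyl conjugation should stabilize the chain and that an essentially unactivated alkene should give only a fair orbital match. The forecaster pictured the forming bonds as still long while the chain had already bent, and it concluded that the transition state would be central.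

Now let us read the drawing slowly, one atom at a time. As drawn, from left to right, this step is a 1,3-dipolar cycloaddition of an azimine to an alkene. Partner A is `C/[N:7]=[N+:4](\C)[N-:6]C(C)=O`, which bears N4, N6 and N7, and partner B is `[CH2:8]=[C:9](C)CC#N`, which bears C8 and C9. N6 carries the acetyl group and the formal negative charge. N4, in the middle of the chain, carries a methyl group and the formal positive charge, and it is double-bonded to N7, which carries the other methyl group. C8 is a bare methylene end, double-bonded to C9, and C9 bears a methyl group and a cyanomethyl group. Two bonds form, N7-C8 and N6-C9, and they close a ring of five atoms. In the same step N7-N4 drops to a single bond and C8-C9 drops to a single bond. The product is `CC(=O)N1N(C)N(C)C[C@]1(C)CC#N`.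

With the atoms in mind, we can go through your questions in turn. The path studied is the exo one. The path runs in one stage, and the saddle point on it has a single imaginary frequency of 331i cm-1.

Take the bond to the methylene end first. The optimised structure has an N7-C8 distance of 2.13 Å at the transition state. The forecast of 2.10 Å for N7-C8 was 0.03 Å too short, which counts as a hit. Now the bond to the substituted carbon: here the saddle point has an N6-C9 distance of 2.16 Å. The forecast of 2.35 Å for N6-C9 was 0.19 Å too long. Follow both bonds to the closed ring, and the path ends with an N7-C8 distance of 1.46 Å at the product end of the path and an N6-C9 distance of 1.49 Å.

How far along is the saddle point? Lengths alone leave that open, so we turn to bond orders. Bond orders are Wiberg bond orders in the IAO basis and charges are IAO charges, at B3LYP-D3(BJ)/def2-SVP. The two new bonds show an N7-C8 bond order of 0.39 at the transition state and an N6-C9 bond order of 0.31. Inside the old frameworks the saddle point has an N7-N4 bond order of 1.33, a C8-C9 bond order of 1.48 and an N4-N6 bond order of 1.20. The two forming bonds have made 36% of their change in bond order on average. The blind forecast that the transition state would be central does not hold: the saddle point is early.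

That leaves the energy. For the energies, what follows is electronic energy with zero-point energy at ωB97M-V/def2-TZVP on geometries from B3LYP-D3(BJ)/def2-SVP in the gas phase wherever nothing else is named, with each barrier counted from the separated molecules. What does it cost to bring the partners into that geometry, and what comes back from their contact? The 18.7 kcal/mol of electronic energy to distort partner A, the 10.1 kcal/mol of electronic energy to distort partner B and the electronic interaction energy of -24.6 kcal/mol between them add up to the barrier of 4.2 kcal/mol in electronic energy above the separated molecules at B3LYP-D3(BJ)/def2-SVP in the gas phase. Next, the frontier orbitals of the two partners: The gap from the HOMO of partner A to the LUMO of partner B at B3LYP-D3(BJ)/def2-SVP, 6.3 eV, is larger than the gap from the HOMO of partner B to the LUMO of partner A at B3LYP-D3(BJ)/def2-SVP, 5.4 eV. For the step as a whole, the calculation gives a -41.9 kcal/mol reaction energy in electronic energy with zero-point energy between the separate, relaxed molecules of the two sides at ωB97M-V/def2-TZVP//B3LYP-D3(BJ)/def2-SVP in the gas phase.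

And the climb to the saddle point, the last of your questions? The barrier in electronic energy with zero-point energy above the separated molecules in the gas phase, always with the saddle point and the minima on both sides as optimised at B3LYP-D3(BJ)/def2-SVP, comes to 5.9 kcal/mol at B3LYP-D3(BJ)/def2-SVP, 12.1 kcal/mol at M06-2X/6-311+G(d,p), 11.2 kcal/mol at PBE0-D3(BJ)/def2-TZVP, 12.7 kcal/mol at ωB97X-D/6-311+G(d,p) and 14.3 kcal/mol at ωB97M-V/def2-TZVP. The blind forecast of 22.0 kcal/mol for the barrier in electronic energy with zero-point energy above the separated molecules at ωB97M-V/def2-TZVP//B3LYP-D3(BJ)/def2-SVP in the gas phase was 7.7 kcal/mol too high.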